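Start with what the drawing gives you: `C[C:3]#[N+:5][N-:10]/[C:1](C)=[C:4](/C1OCCO1)[CH3:6]>>C/[CH:3]=[N:5]/[N:10]=[C:1](/C)[C:4](C1OCCO1)=[CH2:6]`. Look at the left side. C3 carries a methyl group and a triple bond to N5, which bears the plus charge. N10 bears the minus charge and is joined to C1. C1 carries a methyl group of its own and a double bond to C4. C4 carries a ring with two oxygen atoms and the methyl group C6, and H6 sits on C6.

Now the right side. The former H6 sits on C3, and C6 has become a methylene end. The new bond is H6-C3, and H6-C6 breaks. C6-C4 rises to a double bond, C1-N10 rises to a double bond, and C4-C1 drops to a single bond. The triple bond N5-C3 becomes a double bond.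

As drawn, from left to right, this step is a [1,6] shift of hydrogen from a methyl group, cis to the dipole on the far carbon of the vinyl group, to the nitrile carbon of an N-vinyl nitrile imine, giving an azine. This shift is one of two rival steps of this nitrile imine, and this calculation does not show it to beat the other, ring closure to a 4H-pyrazole.

What does it cost to carry H6 from C6 to C3? How high is the saddle point, and how many numbers can answer that? Here is the ground for all that comes next: energies are given in electronic energy at ωB97M-V/def2-TZVP//B3LYP-D3(BJ)/def2-SVP in the gas phase and a barrier is counted from the reactant at its lowest located minimum, unless something else is named. The step has a barrier of 22.7 kcal/mol in electronic energy above the reactant at its lowest located minimum at ωB97M-V/def2-TZVP//B3LYP-D3(BJ)/def2-SVP in the gas phase.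

Is that the barrier? It is one kind of it, and you can walk from kind to kind. With zero-point energy, you have a barrier of 20.1 kcal/mol in electronic energy with zero-point energy above the reactant at its lowest located minimum at ωB97M-V/def2-TZVP//B3LYP-D3(BJ)/def2-SVP in the gas phase. Enthalpy brings a barrier of 19.2 kcal/mol in enthalpy above the reactant at its lowest located minimum at ωB97M-V/def2-TZVP//B3LYP-D3(BJ)/def2-SVP in the gas phase.

What is the free energy of activation? It is the free-energy difference between the saddle point and the starting state, the quantity that enters the rate constant of transition state theory. In the harmonic treatment, the step has a barrier of 21.9 kcal/mol in free energy (harmonic, 1 atm) above the reactant at its lowest located minimum at ωB97M-V/def2-TZVP//B3LYP-D3(BJ)/def2-SVP in the gas phase. Changing the standard state gives a barrier of 21.9 kcal/mol in free energy (harmonic, 1 M) above the reactant at its lowest located minimum at ωB97M-V/def2-TZVP//B3LYP-D3(BJ)/def2-SVP in the gas phase.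

And the low modes? Treated after Grimme, they give a barrier of 21.2 kcal/mol in free energy (low modes after Grimme, 1 atm) above the reactant at its lowest located minimum at ωB97M-V/def2-TZVP//B3LYP-D3(BJ)/def2-SVP in the gas phase. With the other standard state, you arrive at a barrier of 21.2 kcal/mol in free energy (low modes after Grimme, 1 M) above the reactant at its lowest located minimum at ωB97M-V/def2-TZVP//B3LYP-D3(BJ)/def2-SVP in the gas phase.

From where has all this been counted? From the zero named above. The minimum at the reactant end of the path is a starting point of its own, and from it the step has a barrier of 22.8 kcal/mol in electronic energy above the minimum at the reactant end of the path at ωB97M-V/def2-TZVP//B3LYP-D3(BJ)/def2-SVP in the gas phase.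

Where does the step lead? It shows a reaction energy that comes to -22.6 kcal/mol in electronic energy between the minima at the two ends of the path at B3LYP-D3(BJ)/def2-SVP in the gas phase. It also has a reaction energy that comes to -28.7 kcal/mol in electronic energy between the minima at the two ends of the path at ωB97M-V/def2-TZVP//B3LYP-D3(BJ)/def2-SVP in the gas phase.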